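What do the structures alone settle, and what do they leave open? Start with the step as drawn: `COc1cccc(/[N:2]=[CH:9]/[CH:3]=[CH:1]\[O:5][C:4](C)=O)c1>>COc1cccc([N:2](/[CH:9]=[CH:3]\[CH:1]=[O:5])[C:4](C)=O)c1`. On the left, N2 carries a benzene ring with a methoxy group and is double-bonded to C9. C9 is joined to C3, C3 is double-bonded to C1, and C1 holds O5. O5 carries C4, the carbonyl carbon of an acetyl group. On the right, C4 sits on N2, and O5 has become the aldehyde oxygen on C1. So the N2-C4 bond forms and the O5-C4 bond breaks. In the same step, as drawn, C1-O5 rises to a double bond, C9-C3 rises to a double bond, N2-C9 drops to a single bond, and C3-C1 drops to a single bond.

As drawn, from left to right, this step is a 1,5-shift of an acyl group from oxygen to nitrogen.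

A name says nothing about height. How high does the saddle point between these two structures stand? Does the answer depend on the method behind it, and on what surrounds the molecule? Does the step end beneath its start? A barrier is a difference between two energies, and a bare figure for it tells nothing until four things are named: the kind of energy, the zero, the level and the medium.

The level is ωB97M-V/def2-TZVP//B3LYP-D3(BJ)/def2-SVP in the gas phase and the energies are given in electronic energy, unless something else is named; a barrier is counted from the reactant at its lowest located minimum. For this saddle point, the calculation arrives at a barrier of 14.7 kcal/mol in electronic energy above the reactant at its lowest located minimum at ωB97M-V/def2-TZVP//B3LYP-D3(BJ)/def2-SVP in the gas phase.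

Is that figure tied to the method? To test this, the saddle point and the minima stay as they are, and only the energy method changes. The barrier in electronic energy above the reactant at its lowest located minimum in the gas phase, always with the saddle point and the minima on both sides as optimised at B3LYP-D3(BJ)/def2-SVP, comes to 12.0 kcal/mol at B3LYP-D3(BJ)/def2-SVP, 11.1 kcal/mol at PBE0-D3(BJ)/def2-SVP, 13.4 kcal/mol at PBE0-D3(BJ)/def2-TZVP, 15.4 kcal/mol at ωB97X-D/def2-TZVP and 14.7 kcal/mol at ωB97M-V/def2-TZVP.

A list of values still leaves a question open: how far does each one stand from the level that supplied the geometries? Set against B3LYP-D3(BJ)/def2-SVP, PBE0-D3(BJ)/def2-SVP//B3LYP-D3(BJ)/def2-SVP moves the barrier, counted from the reactant at its lowest located minimum, by 0.8 kcal/mol, which counts as about the same, both in electronic energy in the gas phase. Next comes the same functional with the other basis set: set against B3LYP-D3(BJ)/def2-SVP, PBE0-D3(BJ)/def2-TZVP//B3LYP-D3(BJ)/def2-SVP raises the barrier, counted from the reactant at its lowest located minimum, by 1.5 kcal/mol, both in electronic energy in the gas phase. The remaining comparison is this one: set against B3LYP-D3(BJ)/def2-SVP, ωB97X-D/def2-TZVP//B3LYP-D3(BJ)/def2-SVP raises the barrier, counted from the reactant at its lowest located minimum, by 3.5 kcal/mol, both in electronic energy in the gas phase.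

What remains to be asked concerns the surroundings. Does a continuum placed around the molecule move the barrier? One polar liquid is treated with two models: going from the gas phase to a conductor-like polarizable continuum model of acetonitrile at B3LYP-D3(BJ)/def2-SVP, in electronic energy, moves the barrier, counted from the reactant at its lowest located minimum, by 0.1 kcal/mol, which counts as about the same, and going from the gas phase to the SMD (solvation model based on density) continuum model of acetonitrile at B3LYP-D3(BJ)/def2-SVP, in electronic energy, moves the barrier, counted from the reactant at its lowest located minimum, by 0.2 kcal/mol, which counts as about the same. The same two kinds of model are then applied to an aromatic liquid: going from the gas phase to a conductor-like polarizable continuum model of toluene at B3LYP-D3(BJ)/def2-SVP, in electronic energy, moves the barrier, counted from the reactant at its lowest located minimum, by 0.0 kcal/mol, which counts as about the same, and going from the gas phase to the SMD (solvation model based on density) continuum model of toluene at B3LYP-D3(BJ)/def2-SVP, in electronic energy, moves the barrier, counted from the reactant at its lowest located minimum, by 0.5 kcal/mol, which counts as about the same.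

Where, then, does the step lead? The path shows a -4.9 kcal/mol reaction energy in electronic energy between the minima at the two ends of the path at B3LYP-D3(BJ)/def2-SVP in the gas phase. It also shows a -3.8 kcal/mol reaction energy in electronic energy between the minima at the two ends of the path at ωB97M-V/def2-TZVP//B3LYP-D3(BJ)/def2-SVP in the gas phase.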